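`CC(=O)OC[C:1](=[O:8])[CH:9]=[C:4]=[O:2].[CH:10]#[CH:3]>>CC(=O)OC[c:1]1[o:8][cH:10][cH:3][c:4](=[O:2])[cH:9]1`

`C[Si](C)(C)[C:1](=[O:8])[CH:9]=[C:4]=[O:2].[CH:10]#[CH:3]>>C[Si](C)(C)[c:1]1[o:8][cH:10][cH:3][c:4](=[O:2])[cH:9]1`

The two reactions shown share their class: either one, taken from left to right as drawn, is a [4+2] cycloaddition of an alpha-oxoketene with an alkyne to a 4H-pyran-4-one.

The single change between the two structures is the group on C1: the acetoxymethyl member carries an acetoxymethyl group there, the trimethylsilyl member a trimethylsilyl group. On the left-hand side of each reaction stand two molecules: the alpha-oxoketene, in which the ketone carbon C1 with its oxygen O8 is joined through C9 to the ketene carbon C4 with its oxygen O2, and the alkyne, with C10 and C3 joined by a triple bond. On the right-hand side stands one molecule with a six-membered ring. That ring runs through C1, O8, C10, C3, C4 and C9, and O2 stands outside it as the carbonyl oxygen on C4. Two bonds form in both reactions: O8-C10 and C4-C3. Of the bonds present on the left-hand side, none breaks. O8-C1 drops to a single bond, C9-C4 drops to a single bond, C10-C3 is a double bond on the right-hand side, and C1-C9 rises to a double bond. On both sides the changed group sits on C1, an atom whose bonds to O8 and C9 change. It is next to O8, one end of the new bond O8-C10, and C9 separates C1 from C4, one end of the new bond C4-C3.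

The same structures, those optimised in the gas phase, are used in both media; the level B3LYP-D3(BJ)/def2-SVP and electronic energy are common to the four reaction energies; lower means further towards the negative; at 1.0 kcal/mol or less apart, two reaction energies are too close to call; one definition serves both members: right-hand side less left-hand side, taken between the separate, relaxed molecules of the two sides.

In the gas phase the acetoxymethyl member shows a reaction energy of -61.4 kcal/mol, the trimethylsilyl member one of -68.7 kcal/mol; the two differ by 7.3 kcal/mol, with the trimethylsilyl member the lower.

Taken in a conductor-like polarizable continuum model of toluene, the reaction energy is -61.1 kcal/mol in the acetoxymethyl member's case and -68.1 kcal/mol in the trimethylsilyl member's; the trimethylsilyl member's reaction energy is the lower of the two, by 7.0 kcal/mol.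

The difference, the trimethylsilyl member's reaction energy less the acetoxymethyl member's, is itself a reaction energy: that of a formal exchange, the trimethylsilyl member's reaction run forwards and the acetoxymethyl member's run backwards.

From the gas phase to the conductor-like model of toluene, +0.3 kcal/mol is the shift of the acetoxymethyl member's reaction energy and +0.6 kcal/mol that of the trimethylsilyl member's; the difference was -7.3 kcal/mol and becomes -7.0 kcal/mol: a change of 0.3 kcal/mol.

Within the class (333 counted pairs from 229 reactions), the median shift of a reaction energy is 0.6 kcal/mol in size, the median change of a difference 0.2 kcal/mol; eight in ten differences change by 0.5 kcal/mol or less; a lower member is named in the gas phase in 217 pairs; in the conductor-like model of toluene that member stays lower in 207, gives way in none, and the call is too close in 10; that count includes this pair.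

If a further pair from the class is to be judged, estimate the difference in the conductor-like model of toluene by the one in the gas phase; eight times out of ten the two lie within 0.5 kcal/mol; of the 217 ranked pairs the ranking survives in 207; the 0.2 kcal/mol of a difference compares with 0.6 kcal/mol for a reaction energy on its own: at least double; whether the continuum model is right in itself, these counts do not say.

Held against that rule, this pair's difference changes by 0.3 kcal/mol, within the rule's 0.5 kcal/mol; in the gas phase as in the conductor-like model of toluene, the lower reaction energy belongs to the trimethylsilyl member.

How often such an estimate holds was counted on some computed cases of the class; for further cases it may hold less often.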